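Notes on one azide and one alkyne, two ways to close the ring.

Start with what is drawn. One partner is `COC(=O)[N:3]=[N+:6]=[N-:8]`: a chain of three nitrogens with the ester group on N3, the central N6 formally positive, and the terminal N8 formally negative and carrying no group at all. The other partner is `Clc1ccc([C:9]#[CH:5])cc1`: a carbon-carbon triple bond with the chlorophenyl ring on C9 and only a hydrogen on C5. The chlorine stands on the ring position opposite the alkyne, away from the reacting atoms. Each partner thus has one end with a group and one end without, and that gives two ways to join them.

One way is `COC(=O)[N:3]=[N+:6]=[N-:8].Clc1ccc([C:9]#[CH:5])cc1>>COC(=O)[n:3]1[n:6][n:8][cH:5][c:9]1-c1ccc(Cl)cc1`. The new bonds here are N3-C9 and N8-C5. In the product, `COC(=O)n1nncc1-c1ccc(Cl)cc1`, the ester nitrogen is bonded to the carbon that holds the chlorophenyl ring. Name for these notes: the substituted carbon at substituted nitrogen path.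

The other way is `COC(=O)[N:3]=[N+:6]=[N-:8].Clc1ccc([C:9]#[CH:5])cc1>>COC(=O)[n:3]1[n:6][n:8][c:9](-c2ccc(Cl)cc2)[cH:5]1`. The new bonds here are N3-C5 and N8-C9. In this product, `COC(=O)[n:3]1[cH:5][c:9](-c2ccc(Cl)cc2)[n:8][n:6]1`, the ester nitrogen is bonded to the carbon with the hydrogen, and the ring-bearing carbon is bonded to N8. Name: the substituted carbon at terminal nitrogen path. Every atom of both molecules ends up in the product on either path, and the two products differ only in how the ends are paired.

Which pairing should have the lower barrier, going by the structures alone? The forecaster reasoned that the ester group would lower the acceptor level of the azide, so that the alkyne should act as donor and the azide as acceptor. It mistakenly thought that the acceptor orbital would be concentrated on N3, when in an azide that orbital is larger on the terminal nitrogen, N8; it also thought that the donor orbital would be larger on C5. On that basis, the forecaster argued that matching the large lobes would put N3 onto C5 and N8 onto C9. The forecaster reasoned that the other pairing would force the ester group and the chlorophenyl ring side by side. It reasoned that the ring would then have to twist out of conjugation. The forecaster judged that the chlorine would be too remote to reverse anything. The forecaster expected that the substituted carbon at terminal nitrogen path would have the lower barrier and that the margin would be clear.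

For the energies, here the level is ωB97M-V/def2-TZVP//B3LYP-D3(BJ)/def2-SVP in the gas phase, energies are told in electronic energy and a barrier is measured from the separated molecules, save where something else is named. The blind forecast that the substituted carbon at terminal nitrogen path would have the lower barrier does not hold: the barrier in electronic energy above the separated molecules at ωB97M-V/def2-TZVP//B3LYP-D3(BJ)/def2-SVP in the gas phase on the substituted carbon at terminal nitrogen path, 22.4 kcal/mol, is higher than that on the substituted carbon at substituted nitrogen path, 21.0 kcal/mol. On the size of the gap, the blind forecast of 2.0 kcal/mol for the gap by which the substituted carbon at terminal nitrogen path would lie below the other, both barriers taken in electronic energy above the separated molecules at ωB97M-V/def2-TZVP//B3LYP-D3(BJ)/def2-SVP in the gas phase, came out 3.4 kcal/mol too large.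

Put side by side, the barrier in electronic energy above the separated molecules at ωB97M-V/def2-TZVP//B3LYP-D3(BJ)/def2-SVP in the gas phase of the substituted carbon at terminal nitrogen path lies 1.4 kcal/mol above that of the substituted carbon at substituted nitrogen path. The substituted carbon at substituted nitrogen path is favoured over the substituted carbon at terminal nitrogen path, of the paths computed.

The next question is what the two transition states look like. Bond orders and charges come in from here on: by bond order is meant the Wiberg bond order in the IAO basis, by charge the IAO charge, at B3LYP-D3(BJ)/def2-SVP. Where along the way do the saddle points stand? The transition state is early in both paths. The two paths are about the same in the mean share of their change in bond order that the two forming bonds have made and the charge on N8, all at the transition state.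

Next, the balance between the two forming bonds. The synchronicity at the transition state of the substituted carbon at terminal nitrogen path, 0.98, is larger than that at the transition state of the substituted carbon at substituted nitrogen path, 0.78. Bond by bond, at the transition state of the substituted carbon at terminal nitrogen path, N3-C5 and N8-C9 are about equally far along.

Then the ester nitrogen: the charge on N3 at the transition state of the substituted carbon at substituted nitrogen path, -0.24 e, is more negative than that at the transition state of the substituted carbon at terminal nitrogen path, -0.20 e. For the alkyne carbons, one path has a charge of 0.03 e on C9 at the transition state of the substituted carbon at substituted nitrogen path and a charge of -0.20 e on C5. The other has a charge of -0.16 e on C5 at the transition state of the substituted carbon at terminal nitrogen path and a charge of -0.05 e on C9.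

Now the products. The reaction energy in electronic energy between the separate, relaxed molecules of the two sides at ωB97M-V/def2-TZVP//B3LYP-D3(BJ)/def2-SVP in the gas phase on the substituted carbon at terminal nitrogen path, -67.8 kcal/mol, is lower than that on the substituted carbon at substituted nitrogen path, -63.0 kcal/mol.

One last look at the barriers: the barrier in electronic energy above the separated molecules at B3LYP-D3(BJ)/def2-SVP in the gas phase on the substituted carbon at terminal nitrogen path, 15.8 kcal/mol, is higher than that on the substituted carbon at substituted nitrogen path, 13.5 kcal/mol.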